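A: The forecaster had the structures, the bonds that change, the level and the medium, and it saw no number of the calculation. The step as drawn is `O[CH:1](/[N:3]=[NH+:9]\[CH2-:2])[OH:5]>>O/[CH:1]=[N:3]\[NH:9][CH2:2][OH:5]`.

B: What can be read off that drawing?

A: C1 carries N3 and two hydroxyl groups, one of them O5. N3 is doubly bonded to N9, which has a formal positive charge, and C2 on N9 has a formal negative charge. On the right, O5 sits on C2, C1 is doubly bonded to N3, and no formal charges remain. So C2-O5 forms and C1-O5 breaks, while C1-N3 rises to a double bond and N3-N9 drops to a single bond.

B: What did the forecaster make of that?

A: The forecaster reasoned that C2 should be a very reactive nucleophile. It argued that the second hydroxyl on C1 and the lone pair on N3 should help O5 leave. The forecaster judged that a charge-separated reactant going to a neutral product with a strong new carbon-oxygen bond should make the step strongly downhill.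

B: And the transition state?

A: The forecaster concluded that so downhill a step should have an early transition state. That would leave C1-O5 only moderately stretched and C2-O5 still long.

B: And the height of the barrier?

A: The forecaster reasoned that the reactivity of C2 should hold the barrier down. It guessed one figure for that barrier and one for each of the two distances.

B: Then on to the calculation. Where do the energies stand?

A: The level is M06-2X/def2-TZVP//B3LYP-D3(BJ)/def2-SVP in the gas phase and the energies are given in electronic energy, unless something else is named; a barrier is counted from the minimum at the reactant end of the path. Between the two ends, the step has a reaction energy of -25.8 kcal/mol in electronic energy between the minima at the two ends of the path at M06-2X/def2-TZVP//B3LYP-D3(BJ)/def2-SVP in the gas phase.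

B: And the climb?

A: The calculation gives a barrier of 37.5 kcal/mol in electronic energy above the minimum at the reactant end of the path at M06-2X/def2-TZVP//B3LYP-D3(BJ)/def2-SVP in the gas phase. The blind forecast of 13.0 kcal/mol for the barrier in electronic energy above the minimum at the reactant end of the path at M06-2X/def2-TZVP//B3LYP-D3(BJ)/def2-SVP in the gas phase lies 24.5 kcal/mol under the calculated value.

B: What sort of saddle point is it?

A: It has a single imaginary frequency of 520i cm-1, and along the path the bonds change in one stage. C2-O5 makes up 59% of the stretching of the two forming and breaking bonds in the imaginary mode, and C1-O5 makes up 41% of the stretching of the two forming and breaking bonds in the imaginary mode.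

B: Take the bond that breaks.

A: The reactant has C1-O5 at 1.41 Å at the reactant end of the path. The optimised saddle point has C1-O5 at 1.64 Å at the transition state. The forecast of 1.85 Å for C1-O5 is 0.21 Å longer than the calculated value.

B: And the bond that forms?

A: The same structure has C2-O5 at 1.85 Å. The forecast of 2.25 Å for C2-O5 is 0.40 Å longer than the calculated value. The other end of the path has C2-O5 at 1.41 Å at the product end of the path.

B: What about the electrons?

A: The charges are IAO charges and the bond orders are of Wiberg's kind, in the IAO basis, at B3LYP-D3(BJ)/def2-SVP. C2 carries -0.29 e on C2 at the reactant end of the path and 0.01 e on C2 at the transition state. O5 carries -0.53 e on O5 at the reactant end of the path and -0.46 e on O5 at the transition state. The two bonds to O5 show a bond order of 0.48 for C2-O5 and a bond order of 0.63 for C1-O5. Beside them stand a bond order of 1.41 for C2-N9 and a bond order of 1.37 for C1-N3.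

B: How far have the two bonds to O5 come?

A: C2-O5 stands at 48% of its change in bond order, and C1-O5 stands at 34% of its change in bond order. On average the two forming and breaking bonds stand at 41% of their change in bond order, and the calculation adds a synchronicity of 0.83 at the transition state.

B: Where does that leave the position of the transition state?

A: The blind forecast that the transition state would be early does not hold: the transition state is central.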